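Three bonds change in `Cl[Si:2]Cl.COc1ccc([SiH3:3])cc1>>COc1ccc([SiH2:3][SiH:2](Cl)Cl)cc1`: Si2-Si3 forms, Si2-H3 forms and Si3-H3 breaks. The step drawn here, read from left to right, is an insertion of a silylene into the Si-H bond of a hydrosilane. Si2 starts out with its two chlorines alone and ends up with four bonds, to the two chlorines, to Si3 and to the former H3. Si3 stays on the aryl ring, with the methoxy group para to it, and H3 passes from Si3 to Si2.

The saddle point and the minima on both sides were optimised at B3LYP-D3(BJ)/def2-SVP, and each other level here is a single point on those geometries. How high is the barrier to these three bond changes? What energy separates the two sides of the step? And how far do those numbers differ from one level to another?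

Here the level is B3LYP-D3(BJ)/def2-SVP in the gas phase, energies are told in electronic energy and a barrier is measured from the separated molecules, save where something else is named. The calculation gives a barrier of 14.4 kcal/mol at B3LYP-D3(BJ)/def2-SVP in the gas phase, in electronic energy, above the separated molecules. For the step as a whole it arrives at a reaction energy of -35.5 kcal/mol at B3LYP-D3(BJ)/def2-SVP in the gas phase, in electronic energy, between the separate, relaxed molecules of the two sides.

Now the single points, one level at a time. The first is B3LYP/6-31G(d). This single point returns a barrier of 22.1 kcal/mol at B3LYP/6-31G(d)//B3LYP-D3(BJ)/def2-SVP in the gas phase, in electronic energy, above the separated molecules. Across the whole step it has a reaction energy of -29.3 kcal/mol at B3LYP/6-31G(d)//B3LYP-D3(BJ)/def2-SVP in the gas phase, in electronic energy, between the separate, relaxed molecules of the two sides. What shift does that make for the barrier? Set against B3LYP-D3(BJ)/def2-SVP, B3LYP/6-31G(d)//B3LYP-D3(BJ)/def2-SVP raises the barrier, counted from the separated molecules, by 7.7 kcal/mol; both barriers are in electronic energy in the gas phase.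

Next comes B3LYP-D3(BJ)/6-31G(d), with the same basis set. Its single point returns a barrier of 15.1 kcal/mol at B3LYP-D3(BJ)/6-31G(d)//B3LYP-D3(BJ)/def2-SVP in the gas phase, in electronic energy, above the separated molecules. The two sides of the step stand apart by a reaction energy of -35.6 kcal/mol at B3LYP-D3(BJ)/6-31G(d)//B3LYP-D3(BJ)/def2-SVP in the gas phase, in electronic energy, between the separate, relaxed molecules of the two sides. And the shift for this barrier? Set against B3LYP-D3(BJ)/def2-SVP, B3LYP-D3(BJ)/6-31G(d)//B3LYP-D3(BJ)/def2-SVP moves the barrier, counted from the separated molecules, by 0.7 kcal/mol: the two values count as about the same; both barriers are in electronic energy in the gas phase.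

Then the basis set changes while the functional of the geometries stays, in B3LYP-D3(BJ)/def2-TZVP. The barrier comes out as a barrier of 14.1 kcal/mol at B3LYP-D3(BJ)/def2-TZVP//B3LYP-D3(BJ)/def2-SVP in the gas phase, in electronic energy, above the separated molecules. The step as a whole comes to a reaction energy of -34.4 kcal/mol at B3LYP-D3(BJ)/def2-TZVP//B3LYP-D3(BJ)/def2-SVP in the gas phase, in electronic energy, between the separate, relaxed molecules of the two sides. How large is the shift here? Set against B3LYP-D3(BJ)/def2-SVP, B3LYP-D3(BJ)/def2-TZVP//B3LYP-D3(BJ)/def2-SVP moves the barrier, counted from the separated molecules, by 0.3 kcal/mol: the two values count as about the same; both barriers are in electronic energy in the gas phase.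

Two levels with other functionals remain. For M06-2X/6-311+G(d,p) the calculation has a barrier of 14.7 kcal/mol at M06-2X/6-311+G(d,p)//B3LYP-D3(BJ)/def2-SVP in the gas phase, in electronic energy, above the separated molecules. The whole step stands at a reaction energy of -35.0 kcal/mol at M06-2X/6-311+G(d,p)//B3LYP-D3(BJ)/def2-SVP in the gas phase, in electronic energy, between the separate, relaxed molecules of the two sides. What is the shift this time? Set against B3LYP-D3(BJ)/def2-SVP, M06-2X/6-311+G(d,p)//B3LYP-D3(BJ)/def2-SVP moves the barrier, counted from the separated molecules, by 0.3 kcal/mol: the two values count as about the same; both barriers are in electronic energy in the gas phase.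

The remaining one is ωB97X-D/6-311+G(d,p). Its single point yields a barrier of 14.4 kcal/mol at ωB97X-D/6-311+G(d,p)//B3LYP-D3(BJ)/def2-SVP in the gas phase, in electronic energy, above the separated molecules. Across the step it comes to a reaction energy of -37.4 kcal/mol at ωB97X-D/6-311+G(d,p)//B3LYP-D3(BJ)/def2-SVP in the gas phase, in electronic energy, between the separate, relaxed molecules of the two sides. And the shift for this last barrier? Set against B3LYP-D3(BJ)/def2-SVP, ωB97X-D/6-311+G(d,p)//B3LYP-D3(BJ)/def2-SVP moves the barrier, counted from the separated molecules, by 0.0 kcal/mol: the two values count as about the same; both barriers are in electronic energy in the gas phase.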